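Question: in the step `FC(F)[C:9]#[N+:2][S-:5].COC[C:3](c1ncco1)=[O:7]>>COC[C@@:3]1(c2ncco2)[S:5][N:2]=[C:9](C(F)F)[O:7]1`, which groups stand at the reacting atoms, and which bonds are new and which are gone between the two sides?

The left side holds two molecules. The nitrile sulfide `FC(F)[C:9]#[N+:2][S-:5]` carries a difluoromethyl group on C9, one end of its chain of C9, N2 and S5; N2 bears a formal positive charge and S5 a formal negative charge. The ketone `COC[C:3](=[O:7])c1ncco1` has a methoxymethyl group and an oxazole ring on its carbonyl carbon C3, and the oxazole is attached through the ring carbon between its nitrogen and its oxygen; O7 is the carbonyl oxygen. As drawn, from left to right, this step is a 1,3-dipolar cycloaddition of a nitrile sulfide to a carbonyl group.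

The right side holds one molecule, `COC[C@:3]1(c2ncco2)[O:7][C:9](C(F)F)=[N:2][S:5]1`, with a new five-membered ring besides the oxazole. Read round, that new ring is C3, S5, N2, C9 and O7. Two bonds form: C9-O7 joins the carbon end of the nitrile sulfide to the carbonyl oxygen, and S5-C3 joins its sulfur end to the carbonyl carbon. What is gone is multiple bonding. The O7-C3 double bond drops to a single bond, and C9-N2, a triple bond on the left, is a double bond on the right. The formal charges on N2 and S5 are absent from the product as drawn. C3 carries four different groups on the right and is drawn as a stereocentre of one configuration.

The class is one in which two molecules become one; both reaction energies are taken between the separate, relaxed molecules of the two sides, the reactant side's energy being taken off the product side's; geometries, harmonic frequencies and energies are all computed at B3LYP-D3(BJ)/def2-SVP in the gas phase; each species counts as an ideal gas at 1 atm, 298.15 K. The correction of this step is +17.0 kcal/mol: its reaction energy is -36.0 kcal/mol in electronic energy and -19.0 kcal/mol in free energy. +14.9 kcal/mol is the entropy term by itself: two freely moving molecules have become one, which trades translation and rotation for vibration; the remaining +2.1 kcal/mol of the correction comes from zero-point energy and thermal enthalpy. Over 22,021 computed steps of every class in which two molecules become one (up to 28 non-hydrogen atoms), around a median of +18.1 kcal/mol, four in five of the corrections lie from +16.1 kcal/mol to +19.7 kcal/mol; for a similar step of a class not counted here: add 18.1 kcal/mol to its electronic reaction energy; margin 2.0 kcal/mol. The margin is too narrow for some kinds of joining, though, whose correction is only about 15 kcal/mol. The 63 steps counted for this class have their median correction at +17.1 kcal/mol, and four in five of the corrections lie between +15.7 kcal/mol and +18.1 kcal/mol; the step told here stands inside that range. On a further step of the class the estimate of the reaction energy in free energy is its electronic reaction energy plus 17.1 kcal/mol, give or take 1.4 kcal/mol, that range's farthest reach from its median; the margins told here describe the correction's spread, not the reaction energy's accuracy. On this step, by the count of molecules alone, -36.0 kcal/mol plus 18.1 kcal/mol gives -17.9 kcal/mol, 1.1 kcal/mol from the computed -19.0 kcal/mol: inside the count's margin of 2.0 kcal/mol. The class's rule yields -36.0 kcal/mol plus 17.1 kcal/mol, that is -18.9 kcal/mol, and leaves 0.1 kcal/mol to the computed -19.0 kcal/mol: inside the class's margin of 1.4 kcal/mol; on this step the class's rule is the closer of the two. With the geometries unchanged, a better level, ωB97M-V/def2-TZVP, gives this step an electronic reaction energy of -45.2 kcal/mol.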